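The reactant `COC[C:3]1=[CH:1][C@@H:9](C)[O:5]1` contains a four-membered ring with one oxygen. Within it, C3 bears a methoxymethyl group and is double-bonded to C1, which bears one hydrogen; O5 joins C3 to C9, which bears a methyl group and one hydrogen. The product `COC[C:3](/[CH:1]=[CH:9]/C)=[O:5]` keeps both groups: the methoxymethyl group on C3, now a carbonyl carbon, and the methyl group on C9, now an alkene carbon. The step drawn here, read from left to right, is a four-electron ring opening of a 2H-oxete. Across the step O5-C9 breaks, C3-C1 drops to a single bond, C1-C9 rises to a double bond and O5-C3 rises to a double bond.

The forecaster reasoned that opening the small ring and trading a carbon-carbon double bond for a stronger carbon-oxygen double bond should make the step strongly downhill. It judged that enol ether stabilisation in the reactant and modest conjugation in the product would offset part of that gain, but was mistaken about the conjugation, which stabilises the product and so adds to the gain. The forecaster expected the fairly strong carbon-oxygen bond to resist the opening. It reasoned that the methyl group on C9 would lower the barrier somewhat by stabilising that carbon during the lengthening of the bond.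

What follows is electronic energy at ωB97M-V/def2-TZVP on geometries from B3LYP-D3(BJ)/def2-SVP in the gas phase wherever nothing else is named, with each barrier counted from the reactant at its lowest located minimum. The calculation finds a 24.4 kcal/mol barrier in electronic energy above the reactant at its lowest located minimum at ωB97M-V/def2-TZVP//B3LYP-D3(BJ)/def2-SVP in the gas phase. The blind forecast of 24.0 kcal/mol for the barrier in electronic energy above the reactant at its lowest located minimum at ωB97M-V/def2-TZVP//B3LYP-D3(BJ)/def2-SVP in the gas phase lies 0.4 kcal/mol under the calculated value and counts as a hit. The minimum at the reactant end of the path is a starting point of its own. From it the calculation has a 24.5 kcal/mol barrier in electronic energy above the minimum at the reactant end of the path at ωB97M-V/def2-TZVP//B3LYP-D3(BJ)/def2-SVP in the gas phase.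

The same geometries can also be taken through other levels. The barrier in electronic energy above the reactant at its lowest located minimum in the gas phase, always with the saddle point and the minima on both sides as optimised at B3LYP-D3(BJ)/def2-SVP, comes to 22.0 kcal/mol at B3LYP-D3(BJ)/def2-SVP, 21.5 kcal/mol at B3LYP-D3(BJ)/6-31G(d), 20.1 kcal/mol at B3LYP-D3(BJ)/def2-TZVP and 24.4 kcal/mol at ωB97M-V/def2-TZVP. Two of these entries can be read as shifts from the level of the geometries. Set against B3LYP-D3(BJ)/def2-SVP, B3LYP-D3(BJ)/def2-TZVP//B3LYP-D3(BJ)/def2-SVP lowers the barrier, counted from the reactant at its lowest located minimum, by 1.9 kcal/mol, both in electronic energy in the gas phase. For the other one, set against B3LYP-D3(BJ)/def2-SVP, B3LYP-D3(BJ)/6-31G(d)//B3LYP-D3(BJ)/def2-SVP moves the barrier, counted from the reactant at its lowest located minimum, by 0.5 kcal/mol, which counts as about the same, both in electronic energy in the gas phase.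

The path ends at the open-chain product, with a reaction energy of -25.5 kcal/mol in electronic energy between the minima at the two ends of the path at ωB97M-V/def2-TZVP//B3LYP-D3(BJ)/def2-SVP in the gas phase. Beside it stands a reaction energy of -29.6 kcal/mol in electronic energy between the minima at the two ends of the path at B3LYP-D3(BJ)/def2-SVP in the gas phase. A third figure is a reaction energy of -25.6 kcal/mol in electronic energy between the separate, relaxed molecules of the two sides at ωB97M-V/def2-TZVP//B3LYP-D3(BJ)/def2-SVP in the gas phase. As to that last figure, the blind forecast of -25.0 kcal/mol for the reaction energy in electronic energy between the separate, relaxed molecules of the two sides at ωB97M-V/def2-TZVP//B3LYP-D3(BJ)/def2-SVP in the gas phase lies 0.6 kcal/mol over the calculated value and counts as a hit.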